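The forecaster had the drawing and little else. It could see the two molecules, the bonds that change, the level and the medium. It could see no number from the calculation. I start where it started, with the structures.

The step as drawn is `COC(=O)[C:7]([C:1](C)=[CH2:3])=[CH2:2].FC(F)[CH:4]=[O:8]>>COC(=O)[C:7]1=[C:1](C)[CH2:3][O:8][C@H:4](C(F)F)[CH2:2]1`. The step drawn here, read from left to right, is a hetero-Diels-Alder reaction of a diene with a heterodienophile. Partner A is `[CH2:3]=[C:1](C)[C:7](=[CH2:2])C(=O)OC`, which bears C1, C2, C3 and C7, and partner B is `[O:8]=[CH:4]C(F)F`, which bears C4 and O8.

I read the drawing atom by atom. C7 carries the ester group and C1 carries a methyl group. C2 and C3 are the two methylene ends. C4 is the carbonyl carbon and carries the difluoromethyl group. O8 is the carbonyl oxygen. Two bonds form: C2-C4 and C3-O8. The product ring has six atoms: C7, C1, C3, O8, C4 and C2. C7-C1 rises to a double bond. C2-C7 drops to a single bond. C1-C3 drops to a single bond. C4-O8 drops to a single bond. The ester group, the methyl group and the difluoromethyl group stay where they are drawn.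

Now the forecast. The forecaster reasoned that adding an aldehyde to an ordinary diene would be demanding. It expected the ester on C7 to make C2 less nucleophilic. It reasoned that the fluorines would activate the carbonyl and offset that loss. It judged the barrier from that balance. The forecaster expected the empty orbital of the aldehyde to be concentrated on C4. It reasoned that C2-C4 should therefore be the tighter of the two new bonds. It expected C3-O8 to be clearly longer than C2-C4. The forecaster reasoned that the step would release energy and that one bond would be well formed and the other long. It concluded that the transition state would be central overall.

I set those guesses aside and go through the calculation one item at a time. Geometry comes first, then bond orders and charges, then orbitals, and the barrier at the very end.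

What does the path do? The path runs in one stage. I take the bond between the two carbons. The optimised structure has C2-C4 at 2.05 Å at the transition state. The forecast of 2.05 Å for C2-C4 turned out exactly right, which counts as a hit. Next the carbon-oxygen contact. Here the computed geometry has C3-O8 at 2.12 Å. The forecast of 2.40 Å for C3-O8 turned out 0.28 Å too long. The closed ring has C2-C4 at 1.54 Å at the product end of the path and C3-O8 at 1.42 Å.

One convention before I go on. Charges are IAO charges and bond orders are Wiberg bond orders in the IAO basis, at B3LYP-D3(BJ)/def2-SVP. How far have the bonds come? The new bonds stand at a C2-C4 bond order of 0.44 at the transition state and a C3-O8 bond order of 0.30. The diene frame has a C7-C1 bond order of 1.31, a C2-C7 bond order of 1.40 and a C1-C3 bond order of 1.49. The carbonyl has a C4-O8 bond order of 1.48. C2-C4 has covered 45% of the way to its product bond order, and C3-O8 has covered 32% of the way to its product bond order. The two forming bonds have made 38% of their change in bond order on average. The blind forecast that the transition state would be central does not hold: this is an early transition state.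

Next I follow the charge atom by atom. At the first methylene end I set C2 with a charge of -0.26 e at the reactant end of the path beside C2 with a charge of -0.28 e at the transition state. At the second I set C3 with a charge of -0.30 e at the reactant end of the path beside C3 with a charge of -0.14 e at the transition state. The carbonyl carbon goes from C4 with a charge of 0.24 e at the reactant end of the path to C4 with a charge of 0.12 e at the transition state. The carbonyl oxygen goes from O8 with a charge of -0.33 e at the reactant end of the path to O8 with a charge of -0.43 e at the transition state. Between the partners, partner A has given up 0.24 e of charge at the transition state, and partner B has taken up 0.24 e of charge at the transition state.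

Energies remain. What follows is electronic energy at PBE0-D3(BJ)/def2-TZVP on geometries from B3LYP-D3(BJ)/def2-SVP in the gas phase, with each barrier counted from the separated molecules, wherever nothing else is named. I start with the orbitals. Partner A brings the HOMO of partner A at -6.8 eV at B3LYP-D3(BJ)/def2-SVP and the LUMO of partner A at -1.5 eV at B3LYP-D3(BJ)/def2-SVP. Partner B brings the HOMO of partner B at -7.8 eV at B3LYP-D3(BJ)/def2-SVP and the LUMO of partner B at -1.9 eV at B3LYP-D3(BJ)/def2-SVP. The gap from the HOMO of partner B to the LUMO of partner A at B3LYP-D3(BJ)/def2-SVP, 6.4 eV, is larger than the gap from the HOMO of partner A to the LUMO of partner B at B3LYP-D3(BJ)/def2-SVP, 4.9 eV.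

Now the price of reaching the transition state. The 20.8 kcal/mol of electronic energy to distort partner A, the 13.5 kcal/mol of electronic energy to distort partner B and the electronic interaction energy of -22.9 kcal/mol between them add up to the barrier of 11.4 kcal/mol in electronic energy above the separated molecules at B3LYP-D3(BJ)/def2-SVP in the gas phase.

Over the whole step I find a reaction energy of -42.4 kcal/mol at PBE0-D3(BJ)/def2-TZVP//B3LYP-D3(BJ)/def2-SVP in the gas phase, in electronic energy, between the separate, relaxed molecules of the two sides.

Last, the climb itself. The calculation gives a barrier of 13.7 kcal/mol at PBE0-D3(BJ)/def2-TZVP//B3LYP-D3(BJ)/def2-SVP in the gas phase, in electronic energy, above the separated molecules. The blind forecast of 24.0 kcal/mol for the barrier in electronic energy above the separated molecules at PBE0-D3(BJ)/def2-TZVP//B3LYP-D3(BJ)/def2-SVP in the gas phase turned out 10.3 kcal/mol too high.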